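`C=CC[N+:8](=[CH2:5])[O-:1].COC(=O)O[CH:4]=[CH2:6]`

Both members start from the same nitrone, `C=CC[N+:8](=[CH2:5])[O-:1]`, which carries an allyl group on N8 and two hydrogens on C5. Its partner is a monosubstituted alkene, with a methylene end at C6 and the varied group on C4. In the methoxycarbonyloxy member, `[CH2:6]=[CH:4]OC(=O)OC`, C4 bears the oxygen of a carbonate; in the cyclopropyl member, `[CH2:6]=[CH:4]C1CC1`, it bears a cyclopropyl ring. C5-C4 and O1-C6 form, and a five-membered ring closes through N8, C5, C4, C6 and O1. The varied group sits directly on C4, an atom that gains a bond.

The forecaster reasoned that the filled orbital of the alkene would meet the empty orbital of the dipole. It reasoned that a group raising that filled orbital would bring the barrier down. An oxygen on C4 was expected to do this strongly through its lone pair, even with the carbonyl of the carbonate drawing part of that donation away. The cyclopropyl group was thought to be a milder donor, acting through its bent ring bonds. The forecaster concluded that the methoxycarbonyloxy member would have the lower barrier and that the gap would be moderate.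

Energies are given in electronic energy at ωB97M-V/def2-TZVP//B3LYP-D3(BJ)/def2-SVP in the gas phase, unless something else is named, and a barrier is counted from the separated molecules. On the order of the two members, the blind forecast that the methoxycarbonyloxy member would have the lower barrier holds: the barrier in electronic energy above the separated molecules at ωB97M-V/def2-TZVP//B3LYP-D3(BJ)/def2-SVP in the gas phase for the methoxycarbonyloxy member, 11.0 kcal/mol, is lower than that for the cyclopropyl member, 14.3 kcal/mol. From one member to the other, the barrier in electronic energy above the separated molecules at ωB97M-V/def2-TZVP//B3LYP-D3(BJ)/def2-SVP in the gas phase of the methoxycarbonyloxy member lies 3.3 kcal/mol below that of the cyclopropyl member. For the size of that gap, the blind forecast of 2.0 kcal/mol for the gap by which the methoxycarbonyloxy member would lie below the other, both barriers taken in electronic energy above the separated molecules at ωB97M-V/def2-TZVP//B3LYP-D3(BJ)/def2-SVP in the gas phase, came out 1.3 kcal/mol too small, which counts as a hit.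

At each transition state the reacting atoms form a ring of five atoms, in the endo arrangement. The charges are IAO charges and the bond orders are of Wiberg's kind, in the IAO basis, at B3LYP-D3(BJ)/def2-SVP. The varied group stands on C4. The bond to ask about is C5-C4, then O1-C6. Across the ring, the two members are about the same in the share of its change in bond order that C5-C4 has made, the share of its change in bond order that O1-C6 has made, the charge on C5, the charge on O1 and the charge on C6, all at the transition state. At the transition state of the cyclopropyl member, C5-C4 and O1-C6 are about equally far along. C4 itself is the atom that carries the group, and the charge on C4 at the transition state of the cyclopropyl member, -0.16 e, is more negative than that at the transition state of the methoxycarbonyloxy member, 0.00 e. Where the step ends, the reaction energy in electronic energy between the separate, relaxed molecules of the two sides at ωB97M-V/def2-TZVP//B3LYP-D3(BJ)/def2-SVP in the gas phase for the methoxycarbonyloxy member, -36.5 kcal/mol, is lower than that for the cyclopropyl member, -33.3 kcal/mol. Finally, the barrier in electronic energy above the separated molecules at B3LYP-D3(BJ)/def2-SVP in the gas phase for the methoxycarbonyloxy member, 5.1 kcal/mol, is lower than that for the cyclopropyl member, 9.1 kcal/mol.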